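The task is to follow the reaction `COC[NH2+:8][BH3-:5].c1cc(C[CH:3]=[O:9])co1>>COC[NH:8][BH2:5].c1cc(C[CH2:3][OH:9])co1` along its path and to say where its transition state lies and how high it stands.

The answer starts with the groups on the reacting atoms. In `[BH3-:5][NH2+:8]COC`, N8 carries a formal positive charge, a methoxymethyl group, H8 and one other hydrogen. B5, bonded to N8, carries a formal negative charge, H5 and two other hydrogens. In `[O:9]=[CH:3]Cc1ccoc1`, C3 carries one hydrogen and a methylene group, and O9 is doubly bonded to C3. That methylene group leads to a ring. The ring has five atoms, one of them oxygen.

The hydrogen on nitrogen, H8, goes to oxygen, and the hydrogen on boron, H5, goes to carbon. Two bonds form, H8-O9 and H5-C3, and two break, H8-N8 and B5-H5. C3-O9 drops to a single bond. N8 and B5 stay bonded to each other and lose their formal charges. The ring and the methoxymethyl group appear unchanged in the drawn products.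

The step drawn here, read from left to right, is a transfer of two hydrogens from an amine borane to a carbonyl group.

Unless something else is named, an energy here is an electronic energy at B3LYP-D3(BJ)/def2-SVP in the gas phase and a barrier is counted from the complex of the two partners. Likewise, the bond orders are of Wiberg's kind, in the IAO basis.

The path is followed from the reactant end. Start at H8 and H5, with O9 and C3, the atoms that receive them. The point at 1% of the stretch of the path in which the bonds change has an electronic energy at B3LYP-D3(BJ)/def2-SVP in the gas phase of 4.0 kcal/mol above the complex of the two partners, with 1.81 Å for H8-O9 (bond order 0.07), 2.22 Å for H5-C3 (0.04), 1.03 Å for H8-N8 (0.82), 1.23 Å for B5-H5 (0.93).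

Where does the transition state lie on the way? 52% of the stretch of the path in which the bonds change lies before the transition state. And how far have the bond changes come there? Judged by how far the bond changes have come at the transition state, 40% on average (under 40% early, over 60% late), the transition state is central; the per cent of the stretch says where it lies on the way, which is another measure. Along the path the bonds change in one stage.

What do the four bonds look like at the transition state? The point at 52% of the stretch of the path in which the bonds change has an electronic energy at B3LYP-D3(BJ)/def2-SVP in the gas phase of 10.4 kcal/mol above the complex of the two partners, with 1.39 Å for H8-O9 (bond order 0.27), 1.36 Å for H5-C3 (0.45), 1.13 Å for H8-N8 (0.61), 1.38 Å for B5-H5 (0.49). How do H5-C3 and B5-H5 stand against each other there? B5-H5 and H5-C3 are about equally far along at the transition state. And H8-N8 against those two? At the transition state, H8-N8 is less advanced than H5-C3, and at the transition state, H8-N8 is less advanced than B5-H5.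

How high is the barrier? The calculation finds a 10.4 kcal/mol barrier at B3LYP-D3(BJ)/def2-SVP in the gas phase, in electronic energy, above the complex of the two partners. Beside it stands a 15.3 kcal/mol barrier at ωB97M-V/def2-TZVP//B3LYP-D3(BJ)/def2-SVP in the gas phase, in electronic energy, above the complex of the two partners.

Then turn to O9 and C3 again, the atoms that receive H8 and H5. The point at 96% of the stretch of the path in which the bonds change has an electronic energy at B3LYP-D3(BJ)/def2-SVP in the gas phase of 8.4 kcal/mol below the complex of the two partners, with 0.98 Å for H8-O9 (bond order 0.78), 1.11 Å for H5-C3 (0.88), 1.84 Å for H8-N8 (0.08), 1.93 Å for B5-H5 (0.07).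

From the point at 96% of that stretch the energy has 15.0 kcal/mol yet to fall to the minimum at the product end of the path. For the whole step the computed result is a -23.4 kcal/mol reaction energy at B3LYP-D3(BJ)/def2-SVP in the gas phase, in electronic energy, between the minima at the two ends of the path.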